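Which way round does this diazo compound add to the alkyne, and how high is the barrier each way?

Let us begin with the two molecules as drawn and look at what sits on the atoms that will react. In the diazo compound `CC(=O)[CH:8]=[N+:4]=[N-:9]`, the chain of reacting atoms runs C8, N4, N9. C8 carries an acetyl group and a hydrogen, and the terminal N9 carries nothing. In the alkyne `COC(=O)C[C:7]#[C:5]C`, the triple bond joins C5 and C7. C5 bears a methyl group, and C7 bears a methylene group that leads on to the methyl ester group.

Now, the fork. The ends of the diazo chain can meet the ends of the triple bond in two ways, and each way makes two new bonds. Path 1 is `CC(=O)[CH:8]=[N+:4]=[N-:9].COC(=O)C[C:7]#[C:5]C>>COC(=O)C[C:7]1=[C:5](C)[C@H:8](C(C)=O)[N:4]=[N:9]1`, where C8-C5 forms and N9-C7 forms. Path 2 is `CC(=O)[CH:8]=[N+:4]=[N-:9].COC(=O)C[C:7]#[C:5]C>>COC(=O)C[C:7]1=[C:5](C)[N:9]=[N:4][C@@H:8]1C(C)=O`, where C8-C7 forms and N9-C5 forms. Either way the product has a ring of five atoms: C5, C7, C8, N4 and N9. In both products, C8-N4 drops to a single bond and C5-C7 drops to a double bond.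

What might one expect from the structures alone? The forecaster reasoned that the ester group would act only inductively from one carbon away, and that this would make C7 marginally the more electron-poor end. It reasoned that this small effect would steer C8 toward C7, the bond pattern of path 2. The forecaster thought that contact between the groups meeting at the carbon-carbon bond would pull the other way and would matter more. It reasoned that pairing the acetyl-bearing C8 with the methyl-bearing C5 would reduce that contact and would leave the ester arm next to the bare N9. The forecaster expected that path 1 would have the lower barrier.

Now the barriers: unless something else is named, barriers are counted from the separated molecules and given in electronic energy, in the gas phase, at ωB97M-V/def2-TZVP//B3LYP-D3(BJ)/def2-SVP. The blind forecast that path 1 would have the lower barrier does not hold: the barrier in electronic energy above the separated molecules at ωB97M-V/def2-TZVP//B3LYP-D3(BJ)/def2-SVP in the gas phase on path 1, 17.4 kcal/mol, and that on path 2, 17.2 kcal/mol, are about the same. In the calculation, the barrier in electronic energy above the separated molecules at ωB97M-V/def2-TZVP//B3LYP-D3(BJ)/def2-SVP in the gas phase of path 2 and that of path 1 lie 0.2 kcal/mol apart, which counts as about the same. Path 2 and path 1 lie too close to name a winner.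

Next, let us look at the two saddle points themselves. In each, the reacting atoms form a ring of five atoms. Each is s-trans: the oxygen of the carbonyl group on C8 lies on the side of its bond to C8 away from the double bond C8-N4. Two conventions apply from here on: bond orders are Wiberg bond orders in the IAO basis and charges are IAO charges, at B3LYP-D3(BJ)/def2-SVP. On position along the path, the transition state is early in both paths. Comparing the two structures, the two paths are about the same in the mean share of their change in bond order that the two forming bonds have made, the charge on C8, the charge on N9 and the synchronicity, all at the transition state.

The alkyne carbons are the next place to look, since they swap partners between the paths. Path 1 shows a charge of -0.04 e on C5 at the transition state of path 1 and a charge of -0.08 e on C7. Path 2 shows a charge of -0.07 e on C7 at the transition state of path 2 and a charge of -0.05 e on C5.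

Then come the ring products. Path 1 comes to a reaction energy of -51.8 kcal/mol in electronic energy between the separate, relaxed molecules of the two sides at ωB97M-V/def2-TZVP//B3LYP-D3(BJ)/def2-SVP in the gas phase on path 1. Path 2 comes to a reaction energy of -52.8 kcal/mol in electronic energy between the separate, relaxed molecules of the two sides at ωB97M-V/def2-TZVP//B3LYP-D3(BJ)/def2-SVP in the gas phase on path 2.

One more comparison remains, from the method behind the geometries: the barrier in electronic energy above the separated molecules at B3LYP-D3(BJ)/def2-SVP in the gas phase on path 1, 12.4 kcal/mol, and that on path 2, 12.1 kcal/mol, are about the same.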